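`COC(=O)[C:5]1=[C:3](c2ccc(Cl)cc2)[CH2:9][N:4]=[N:8][CH2:6]1`

Both carbon-nitrogen bonds of the ring, C9-N4 and C6-N8, have to break in `COC(=O)[C:5]1=[C:3](c2ccc(Cl)cc2)[CH2:9][N:4]=[N:8][CH2:6]1>>COC(=O)[C:5]([C:3](c1ccc(Cl)cc1)=[CH2:9])=[CH2:6].[N:4]#[N:8]`, and nothing new joins atoms that were apart. The six-membered ring of the reactant runs C5, C3, C9, N4, N8, C6 and back to C5. The ester group stands on C5 and the chlorophenyl group on C3, while C9 and C6 are methylene carbons, each bound to one nitrogen of the nitrogen-nitrogen double bond. As the ring opens, C3-C5 drops to a single bond, and C9-C3 and C5-C6 each rise to a double bond. N8-N4 rises to a triple bond. The products are the diene `C=C(C(=C)c1ccc(Cl)cc1)C(=O)OC` and dinitrogen `N#N`.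

The step drawn here, read from left to right, is a retro-Diels-Alder loss of dinitrogen from a 3,6-dihydropyridazine to a diene.

The saddle point and the minima on both sides were optimised at B3LYP-D3(BJ)/def2-SVP in gas phase, and every other level here is a single point on those geometries. How high is the barrier on these geometries? How far does the number differ from one level to the next, and in which direction? Energies are given in electronic energy at B3LYP-D3(BJ)/def2-SVP in the gas phase, unless something else is named, and a barrier is counted from the reactant at its lowest located minimum.

The shifts come first, one level at a time. The first single point differs from the geometry's own level in basis set and in the dispersion term. Set against B3LYP-D3(BJ)/def2-SVP, B3LYP/6-31G(d)//B3LYP-D3(BJ)/def2-SVP moves the barrier, counted from the reactant at its lowest located minimum, by 0.1 kcal/mol, which counts as about the same, both in electronic energy in the gas phase. The next comparison keeps the basis set and isolates the dispersion term. At B3LYP-D3(BJ)/def2-SVP, in electronic energy, the D3(BJ) dispersion term moves the barrier, counted from the reactant at its lowest located minimum, by 0.8 kcal/mol, which counts as about the same. Then comes a level with another functional and another basis set. Set against B3LYP-D3(BJ)/def2-SVP, M06-2X/6-31G(d)//B3LYP-D3(BJ)/def2-SVP raises the barrier, counted from the reactant at its lowest located minimum, by 2.5 kcal/mol, both in electronic energy in the gas phase. The last level again has a functional and a basis set of its own. Set against B3LYP-D3(BJ)/def2-SVP, ωB97M-V/def2-TZVP//B3LYP-D3(BJ)/def2-SVP raises the barrier, counted from the reactant at its lowest located minimum, by 2.6 kcal/mol, both in electronic energy in the gas phase.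

The barriers themselves come in the same order of levels, headed by the geometry's own. In the calculation, on the geometries optimised at B3LYP-D3(BJ)/def2-SVP, the saddle point's and those of the minima on both sides, the barrier in electronic energy above the reactant at its lowest located minimum in the gas phase comes to 10.3 kcal/mol at B3LYP-D3(BJ)/def2-SVP, 10.1 kcal/mol at B3LYP/6-31G(d), 11.0 kcal/mol at B3LYP/def2-SVP, 12.8 kcal/mol at M06-2X/6-31G(d) and 12.8 kcal/mol at ωB97M-V/def2-TZVP.

Now the other end of the path: what lies between the ring and the two molecules that it gives? The computed step has a reaction energy of -28.9 kcal/mol in electronic energy between the separate, relaxed molecules of the two sides at B3LYP-D3(BJ)/def2-SVP in the gas phase. The single point with the other basis set gives a reaction energy of -31.7 kcal/mol in electronic energy between the separate, relaxed molecules of the two sides at B3LYP/6-31G(d)//B3LYP-D3(BJ)/def2-SVP in the gas phase. The level that isolates the dispersion term gives a reaction energy of -32.7 kcal/mol in electronic energy between the separate, relaxed molecules of the two sides at B3LYP/def2-SVP//B3LYP-D3(BJ)/def2-SVP in the gas phase. For the next level the step has a reaction energy of -30.1 kcal/mol in electronic energy between the separate, relaxed molecules of the two sides at M06-2X/6-31G(d)//B3LYP-D3(BJ)/def2-SVP in the gas phase. The last level assigns it a reaction energy of -35.7 kcal/mol in electronic energy between the separate, relaxed molecules of the two sides at ωB97M-V/def2-TZVP//B3LYP-D3(BJ)/def2-SVP in the gas phase.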